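The forecaster could see the drawn structures, the list of bonds that change, the level of theory and the medium; no computed number was at hand. The reaction is `C#C[CH2:7][C:1](=O)[NH2:9]>>C#C[CH3:7].O=[C:1]=[NH:9]`. The reactant `C#C[CH2:7][C:1]([NH2:9])=O` is a primary amide. Its carbonyl carbon C1 carries the oxygen, the nitrogen N9 and the methylene carbon C7, and C7 in turn bears a terminal alkyne group. H9 is one of the hydrogens on N9. Between reactant and products C1-C7 breaks, N9-H9 breaks and C7-H9 forms. The atoms C1, C7, H9 and N9 are bonded in a chain in the reactant, so the new bond closes a ring of four atoms at the transition state. The products are `C#CC` and `N=C=O`.

The forecaster reasoned that a hydrogen transfer within a ring of four atoms is penalised both by its orbitals and by its geometry, and that the barrier should therefore be very high. It reasoned further that C7 would take on carbanionic or radical character while C1-C7 is stretched and H9 has yet to arrive. The adjacent triple bond was expected to stabilise that character by delocalisation. The forecaster thought that this help should bring the barrier down somewhat against that of a plain alkyl amide, but that it could not remove the penalty of the small ring. On the geometry, the forecaster assumed that the saddle point would already have the carbon-carbon bond largely broken and the hydrogen largely handed over. It therefore expected a strongly stretched C1-C7, a C7-H9 distance still beyond that of a normal bond, and a transition state of late character.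

The geometry comes before the energies. In the reactant the calculation gives C1-C7 measuring 1.55 Å in the reactant as the data set optimised it and N9-H9 measuring 1.01 Å. At the saddle point the calculation gives lengths of 1.49 Å for C7-H9 and 1.26 Å for N9-H9 and 2.21 Å for C1-C7 at the transition state. On the product side the calculation gives C7-H9 measuring 1.10 Å in the products as the data set optimised them together.

How far has each bond changed at the saddle point? A convention is needed for the answer: bond orders are Wiberg bond orders in the IAO basis and charges are IAO charges, at B3LYP-D3(BJ)/def2-SVP on the data set's geometries. The calculation finds a bond order of 0.26 for C1-C7 at the transition state, a bond order of 0.44 for N9-H9 and a bond order of 0.30 for C7-H9. The fourth bond of the ring is N9-C1, for which the calculation gives a bond order of 1.56 for N9-C1. Expressed as shares of the change, C1-C7 stands at 72% of its change in bond order, and C7-H9 stands at 32% of its change in bond order. For the third bond, N9-H9 stands at 51% of its change in bond order. On the two bonds at C7: C1-C7 is further along than C7-H9 at the transition state. For the ring as a whole, on average the three forming and breaking bonds stand at 51% of their change in bond order at the transition state.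

The charge on the departing carbon is the next question. The calculation puts -0.31 e on C7 in the reactant as the data set optimised it and -0.52 e on C7 at the transition state. For the migrating hydrogen it gives 0.28 e on H9 in the reactant as the data set optimised it and 0.32 e on H9 at the transition state.

The energies need their convention as well: barriers are counted from the reactant as the data set optimised it; unless something else is named they are given in electronic energy, in the gas phase, at B97-D3/def2-mSVP. The energies at B97-D3/def2-mSVP are those of the data set of Grambow, Pattanaik and Green; the set checked that the motion of the imaginary mode fits the bonds that change and reports no path followed down from the saddle point; bond orders, charges and any energy named at B3LYP-D3(BJ)/def2-SVP are ours, on the data set's geometries. For the forward step the calculation gives a barrier of 76.6 kcal/mol in electronic energy at B97-D3/def2-mSVP in the gas phase (above the reactant as the data set optimised it). The two sides differ by a reaction energy of 5.3 kcal/mol in electronic energy at B97-D3/def2-mSVP in the gas phase (between the two sides as the data set optimised them). For the back reaction the calculation gives a 71.3 kcal/mol reverse barrier in electronic energy at B97-D3/def2-mSVP in the gas phase (above the products as the data set optimised them together, as one complex). On the same geometries the second functional yields a barrier of 82.6 kcal/mol in electronic energy at B3LYP-D3(BJ)/def2-SVP//B97-D3/def2-mSVP in the gas phase (above the reactant as the data set optimised it).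

The verdicts can now be taken item by item. On the height of the barrier: the blind forecast of 68.0 kcal/mol for the barrier in electronic energy at B97-D3/def2-mSVP in the gas phase (above the reactant as the data set optimised it) came out 8.6 kcal/mol too low. On the breaking carbon-carbon bond: the blind forecast of 2.15 Å for C1-C7 at the transition state came out 0.06 Å too short, which counts as a hit. On the forming bond to hydrogen: the forecast of 1.45 Å for C7-H9 came out 0.04 Å too short, which counts as a hit. On the position of the saddle point: the blind forecast that the transition state would be late does not hold: this is a central transition state.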